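What does the reaction do differently when the methyl group on the alkene is replaced by a methoxy group?

Let us begin with the drawing, before any energy comes in. The methyl member is `C/[N+:9]([CH2-:2])=[CH:5]/[C:3](C)=O.C[CH:7]=[CH2:6]>>C[N:9]1[CH2:2][C@@H:7](C)[CH2:6][C@@H:5]1[C:3](C)=O`. One partner, `[CH2-:2]/[N+:9](C)=[CH:5]\[C:3](C)=O`, has N9 between C2 and C5, with a formal positive charge on N9 and a formal negative charge on C2. N9 also carries a methyl group, and C5 carries a carbonyl group. The other partner, `[CH2:6]=[CH:7]C`, is an alkene with a methylene end at C6 and the methyl group on C7. In the methoxy member that alkene is `[CH2:6]=[CH:7]OC`, and the first partner stays as it was. Two bonds form, C5-C6 and C2-C7. The product `CC(=O)[C@H]1C[C@H](C)CN1C` holds a five-membered ring with one nitrogen in it. The group that varies therefore stands directly on an atom that gains a bond.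

That leaves three questions. What happens to the barrier? What differs at the transition state? Where does the step end?

The setting, unless another is named: electronic energy, ωB97M-V/def2-TZVP//B3LYP-D3(BJ)/def2-SVP, the gas phase, with a barrier measured from the separated molecules. Each member's transition state is the endo one; the exo paths are not compared here. Now make the swap: from the methyl member to the methoxy member the barrier in electronic energy above the separated molecules at ωB97M-V/def2-TZVP//B3LYP-D3(BJ)/def2-SVP in the gas phase goes up by 2.8 kcal/mol, from 7.4 kcal/mol to 10.2 kcal/mol.

Next we look inside each transition state. By bond order is meant the Wiberg bond order in the IAO basis, by charge the IAO charge, at B3LYP-D3(BJ)/def2-SVP. The new bond that touches the varied group is C2-C7, and the atom to look at there is C7. What charge does it carry? The charge on C7 at the transition state of the methoxy member, 0.04 e, is more positive than that at the transition state of the methyl member, -0.14 e. At the other end of that bond, the methyl member shows -0.20 e on C2 at the transition state of the methyl member, and the methoxy member shows -0.22 e on C2 at the transition state of the methoxy member.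

Now take the second new bond, C5-C6, whose alkene end is the methylene carbon C6. What charge sits there? The charge on C6 at the transition state of the methyl member, -0.30 e, is more positive than that at the transition state of the methoxy member, -0.34 e.

How far along is the path at this point, and how evenly do the two bonds form? The transition state is early in both members, and the two members are about the same in the mean share of their change in bond order that the two forming bonds have made, the charge on C5 and the synchronicity, all at the transition state.

Then there is the end of the step, with the ring closed in each member. The reaction energy in electronic energy between the separate, relaxed molecules of the two sides at ωB97M-V/def2-TZVP//B3LYP-D3(BJ)/def2-SVP in the gas phase for the methoxy member, -51.6 kcal/mol, is higher than that for the methyl member, -56.8 kcal/mol.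

Finally, look at the barriers once again, at the level of the geometries: the barrier in electronic energy above the separated molecules at B3LYP-D3(BJ)/def2-SVP in the gas phase for the methoxy member, 6.1 kcal/mol, is higher than that for the methyl member, 3.5 kcal/mol.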